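What the forecaster could see was the pair of drawn structures, the bonds that change, and the method to be applied; what it could not see was any energy, any distance or any bond order from the calculation. The reactant is `CO/C=C\N(N)N`, written with labels as `CO/[CH:3]=[CH:5]\[N:7](N)[NH2:4]`, and the product is `CO[CH2:3]/[CH:5]=[N+:7](/N)[NH-:4]`. In the drawing, N4 carries the hydrogen H4 and is bonded to N7. N7 is bonded to C5, and C5 is doubly bonded to C3, the carbon that bears the methoxy group. In the step, N4-H4 breaks and C3-H4 forms. The product is drawn with a positive formal charge on N7 and a negative one on N4. The reacting atoms H4, N4, N7, C5 and C3 make up a ring of five atoms at the transition state.

From that ring the forecaster reasoned toward the barrier. It reasoned that so small a ring would force a bent arrangement around the migrating hydrogen, and that a transfer of this kind should go best along a straight line. The forecaster argued further that the product would carry opposite charges on neighbouring nitrogens with nothing around it to steady them. The methoxy group and the amino group on N7 were thought to help, but the forecaster judged that they would not make up for the separation of charge. Both considerations led it to expect a costly climb. The forecaster inferred that the energetic cost of the product should displace the transition state toward the product side. It therefore expected the new bond to carbon to be fairly short there and the old bond to nitrogen to be appreciably stretched.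

The calculation speaks to the geometry to begin with. The hydrogen starts from N4-H4 at 1.03 Å at the reactant end of the path and ends in C3-H4 at 1.11 Å at the product end of the path. Between these two ends the saddle point shows C3-H4 at 1.44 Å and N4-H4 at 1.41 Å at the transition state, and it carries a single imaginary frequency of 1656i cm-1. For what comes next, the charges are IAO charges and the bond orders are of Wiberg's kind, in the IAO basis, at B3LYP-D3(BJ)/def2-SVP. The calculation gives C3-H4 with a bond order of 0.47 at the transition state and N4-H4 with a bond order of 0.46. For two of the bonds in the backbone of the ring, it gives N7-N4 with a bond order of 1.16 and C5-C3 with a bond order of 1.31. As for the course of the transfer, the path has a single stage, and along the path N4-H4 and C3-H4 change together. By the measure of bond orders, on average the two forming and breaking bonds stand at 51% of their change in bond order at the transition state. The charge on the moving hydrogen goes from 0.23 e on H4 at the reactant end of the path to 0.15 e on H4 at the transition state.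

The remaining question is how high the saddle point lies. On conventions, what follows is electronic energy at M06-2X/def2-TZVP on geometries from B3LYP-D3(BJ)/def2-SVP in the gas phase wherever nothing else is named, with each barrier counted from the minimum at the reactant end of the path. The calculation gives a barrier of 47.3 kcal/mol in electronic energy above the minimum at the reactant end of the path at M06-2X/def2-TZVP//B3LYP-D3(BJ)/def2-SVP in the gas phase. For the change across the whole step it gives a reaction energy of 9.9 kcal/mol in electronic energy between the minima at the two ends of the path at M06-2X/def2-TZVP//B3LYP-D3(BJ)/def2-SVP in the gas phase.

The verdicts can now be taken item by item. On the height of the climb, the blind forecast of 39.0 kcal/mol for the barrier in electronic energy above the minimum at the reactant end of the path at M06-2X/def2-TZVP//B3LYP-D3(BJ)/def2-SVP in the gas phase came out 8.3 kcal/mol too low. On the bond to carbon, the blind forecast of 1.32 Å for C3-H4 at the transition state came out 0.12 Å too short, which counts as a hit. On the bond to nitrogen, the forecast of 1.40 Å for N4-H4 came out 0.01 Å too short, which counts as a hit. On the place of the saddle point along the path, the blind forecast that the transition state would be late does not hold: the transition state is central.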